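Let us put the step on the board: `COC(=O)c1ccc[c:1]([N:6]=[N+:7]=[N-:8])[n:4]1>>COC(=O)c1ccc[c:1]2[n:6][n:7][n:8][n:4]12`. The forecaster thought first of the ring nitrogen N4 and the terminal azide nitrogen N8 as the pair that would join. The step drawn here, read from left to right, is an azide-tetrazole ring closure.

Let us read the drawing together before anything else. On the left we have a six-membered ring with N4 as its one ring nitrogen. C1 stands next to N4 and carries the chain of three nitrogens, N6, N7 and N8. On the other side of N4 the ring carries the ester group. The formal charges of the chain are plus on N7 and minus on N8. On the right N8 is bonded to N4, so a new ring closes through C1, N6, N7, N8 and N4. N4-N8 is the one new bond in the drawing, and nothing in the drawing breaks.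

The forecaster pictured the lone pair of N4 attacking N8 while the azide bonds reorganized. It reasoned that the closure should be easy because the two ends would already be held close and the azide would only need to bend toward N4. The forecaster argued that the ester group next to N4 would pull electron density from that nitrogen and make it a weaker nucleophile. It thought the same pull would favour the open azide over the fused tetrazole. The forecaster concluded that both effects should push the barrier up relative to the case without the ester group. The forecaster inferred the N4-N8 length at the saddle point from the finished tetrazole bond and from a partial bond order. The forecaster assumed that the azide would already be bent and that the new bond would be partly formed at that point. It judged that the product would be only moderately stabilized. The forecaster concluded that the transition state should sit centrally along the path.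

Now we turn to the calculation. What follows is electronic energy at ωB97M-V/def2-TZVP on geometries from B3LYP-D3(BJ)/def2-SVP in the gas phase wherever nothing else is named, with each barrier counted from the minimum at the reactant end of the path. Before we settle on one number, we ask what a surrounding continuum does to the climb. Going from the gas phase to a conductor-like polarizable continuum model of toluene at B3LYP-D3(BJ)/def2-SVP, in electronic energy, moves the barrier, counted from the reactant at its lowest located minimum, by 0.5 kcal/mol, which counts as about the same, and going from the gas phase to the SMD (solvation model based on density) continuum model of toluene at B3LYP-D3(BJ)/def2-SVP, in electronic energy, lowers the barrier, counted from the reactant at its lowest located minimum, by 1.3 kcal/mol. For the other continuum on our list, going from the gas phase to a conductor-like polarizable continuum model of acetonitrile at B3LYP-D3(BJ)/def2-SVP, in electronic energy, moves the barrier, counted from the reactant at its lowest located minimum, by 1.0 kcal/mol, which counts as about the same, and going from the gas phase to the SMD (solvation model based on density) continuum model of acetonitrile at B3LYP-D3(BJ)/def2-SVP, in electronic energy, lowers the barrier, counted from the reactant at its lowest located minimum, by 2.0 kcal/mol.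

Now we hold the structures still and ask how the climb depends on the choice of method. Keeping the structures of the saddle point and of the minima on both sides as B3LYP-D3(BJ)/def2-SVP gave them, the barrier in electronic energy above the minimum at the reactant end of the path in the gas phase is 20.9 kcal/mol at B3LYP-D3(BJ)/def2-SVP, 17.9 kcal/mol at B3LYP-D3(BJ)/6-31G(d), 22.7 kcal/mol at M06-2X/6-311+G(d,p), 21.2 kcal/mol at PBE0-D3(BJ)/def2-SVP and 20.3 kcal/mol at ωB97M-V/def2-TZVP. The blind forecast of 19.0 kcal/mol for the barrier in electronic energy above the minimum at the reactant end of the path at ωB97M-V/def2-TZVP//B3LYP-D3(BJ)/def2-SVP in the gas phase was 1.3 kcal/mol too low, which counts as a hit.

Setting the closed tetrazole against the open azide, we arrive at a reaction energy in electronic energy between the minima at the two ends of the path at ωB97M-V/def2-TZVP//B3LYP-D3(BJ)/def2-SVP in the gas phase that comes to -0.2 kcal/mol. What does the top of the climb look like? The structure there carries a single imaginary frequency of 285i cm-1. The path runs in one stage.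

Let us follow the one bond that forms. At the end of the path we have an N4-N8 distance of 1.36 Å at the product end of the path. Going back along the path, we reach an N4-N8 distance of 1.96 Å at the transition state. On this distance, the forecast of 1.95 Å for N4-N8 was 0.01 Å too short, which counts as a hit.

Next we ask how the electrons have shifted on the way to the saddle. By bond order is meant the Wiberg bond order in the IAO basis, by charge the IAO charge, at B3LYP-D3(BJ)/def2-SVP. N4 and N8 are the two atoms that the new bond joins. The reactant shows N4 with a charge of -0.30 e at the reactant end of the path alongside N8 with a charge of -0.13 e. The saddle point shows N4 with a charge of -0.17 e at the transition state alongside N8 with a charge of -0.06 e.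

Three bonds on the board change in the calculation: N4-N8, C1-N6 and N7-N8. We read them at the saddle point as an N4-N8 bond order of 0.47, a C1-N6 bond order of 1.20 and an N7-N8 bond order of 2.08. N4-N8 has made 38% of its change in bond order. Where on the path does this put the saddle point? The blind forecast that the transition state would be central does not hold: the saddle point is early.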